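`C=[CH:8]/[N:2]=[C:6](/C)[NH:7]O`

Which bonds have to be made and broken at N7, C8, C6 and N2 as you read this reaction from left to right: `C=[CH:8]/[N:2]=[C:6](/C)[NH:7]O>>C[C:6]#[N:2].C=[CH:8][NH:7]O`? The steps classed with this one are steps that start from one molecule, taken from a public data set and computed anew; they share one pattern of bonds with it: a carbon-nitrogen bond forms, two carbon-nitrogen bonds break and a carbon-nitrogen double bond becomes a triple bond. The class takes in which changing bonds share an atom and leaves out all else in a structure; in size the members go up to 9 non-hydrogen atoms. Start with the reactant and look at what you have. It is one open-chain molecule, and its reacting atoms run in the order C8, N2, C6, N7. C8 is a vinyl carbon: it carries one hydrogen and a double bond to a terminal methylene group, and its single bond goes to N2. N2 carries no hydrogen and has a double bond to C6. What else does C6 hold? A methyl group and a single bond to N7. N7 in turn carries one hydrogen and a hydroxyl group. Now the changes. N7-C8 forms. C8-N2 breaks, and N7-C6 breaks. C6-N2 rises to a triple bond. At the saddle point the reacting atoms N7, C8, N2 and C6 form a ring of four atoms. What do you have at the end? Two molecules: acetonitrile, in which N2 is the bare end of the new triple bond to C6, and a second molecule, in which the new N7-C8 bond puts the vinyl group on the nitrogen bearing the hydrogen and the hydroxyl group. In this class one molecule passes through the saddle point; its barriers here are measured from the minimum at the reactant end of the path, at B3LYP-D3(BJ)/def2-SVP, gas phase, on that level's own geometries and harmonic frequencies. No vibration is ever at rest; what all of them keep at absolute zero is the zero-point energy, and its change enters the barrier. This step has an electronic barrier of 79.0 kcal/mol; with zero-point energy it stands at 76.5 kcal/mol: a correction of -2.5 kcal/mol. 36 steps counted for the class: a median correction of -2.2 kcal/mol, four in five between -2.9 kcal/mol and -1.9 kcal/mol; this step's correction lies inside that range. On a further step of the class take 2.2 kcal/mol off the electronic barrier and keep a margin of 0.7 kcal/mol: that held in at least four of five counted steps. The rule's answer for this step is 76.8 kcal/mol, the calculated barrier 76.5 kcal/mol; they part by 0.3 kcal/mol: inside the margin.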